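`[CH:2]#[N+:3][CH2-:6].CCOC(=O)C[C:9]#[CH:7]`

I need two new bonds, C2-C9 and C6-C7, and no bond is marked to break in `[CH:2]#[N+:3][CH2-:6].CCOC(=O)C[C:9]#[CH:7]>>CCOC(=O)C[C:9]1=[CH:7][CH2:6][N:3]=[CH:2]1`. I read the left side now. In `[CH:2]#[N+:3][CH2-:6]`, N3 stands in the middle, with C2 on one side and C6 on the other. C2 carries one hydrogen and a triple bond to N3. C6 is a methylene end with the formal minus charge, and N3 has the formal plus charge. In `[CH:7]#[C:9]CC(=O)OCC`, C7 is the terminal carbon with its hydrogen. C9 is the inner alkyne carbon, and it carries the methylene that leads to the ethyl ester group.

The step drawn here, read from left to right, is a 1,3-dipolar cycloaddition of a nitrile ylide to an alkyne.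

Now I map the labels onto the right side. The product `CCOC(=O)C[C:9]1=[CH:7][CH2:6][N:3]=[CH:2]1` holds a ring of five atoms. C2 is tied to C9, C6 is tied to C7, and N3 stands between C2 and C6. So the ring runs C9, C7, C6, N3, C2 and back to C9. The nitrile ylide brings C2, N3 and C6 into the ring, and the alkyne brings C7 and C9. C9-C7 is drawn triple on the left and double on the right. On the right, N3 carries a double bond to C2 and a single bond to C6, and no formal charge stands anywhere. C2 and C7 each keep their one hydrogen, and C9 keeps its side chain. That settles the drawing.

Now I need numbers. Unless something else is named, barriers are counted from the complex of the two partners and given in electronic energy, in the gas phase, at B3LYP-D3(BJ)/def2-SVP. Also, the bond orders are of Wiberg's kind, in the IAO basis.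

I watch C2 with C9, and C6 with C7. Once 26% of the stretch of the path in which the bonds change lies behind, the electronic energy at B3LYP-D3(BJ)/def2-SVP in the gas phase has come to 11.9 kcal/mol above the complex of the two partners; C2-C9 measures 2.47 Å (bond order 0.19), C6-C7 measures 2.45 Å (0.21).

Where does the transition state lie? The transition state comes at 27% of the stretch of the path in which the bonds change.

How high is the barrier? The calculation gives a barrier of 11.9 kcal/mol in electronic energy above the complex of the two partners at B3LYP-D3(BJ)/def2-SVP in the gas phase. Beside it stands a barrier of 12.4 kcal/mol in electronic energy above the complex of the two partners at ωB97M-V/def2-TZVP//B3LYP-D3(BJ)/def2-SVP in the gas phase.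

Is this transition state early or late? Judged by how far the bond changes have come at the transition state, 21% on average (under 40% early, over 60% late), the transition state is early; the per cent of the stretch says where it lies on the way, which is another measure. The path runs in one stage.

I return to the same two pairs, C6 with C7 and C2 with C9. Once 96% of the stretch of the path in which the bonds change lies behind, the electronic energy at B3LYP-D3(BJ)/def2-SVP in the gas phase has come to 71.7 kcal/mol below the complex of the two partners; C2-C9 measures 1.63 Å (bond order 0.99), C6-C7 measures 1.65 Å (0.97).

The point at 96% of that stretch is not the path's end: its energy stands 15.2 kcal/mol above the minimum at the product end of the path. The step as a whole has a reaction energy that comes to -86.9 kcal/mol in electronic energy between the minima at the two ends of the path at B3LYP-D3(BJ)/def2-SVP in the gas phase.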